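The reaction as drawn is `CC[C:9]#[N+:6][O-:2].C[C:8]([N+](=O)[O-])=[CH2:1]>>CC[C:9]1=[N:6][O:2][C@@:8](C)([N+](=O)[O-])[CH2:1]1`. The nitrile oxide `CC[C:9]#[N+:6][O-:2]` brings C9, N6 and O2. The alkene `[CH2:1]=[C:8](C)[N+](=O)[O-]` brings its methylene end C1 and the substituted carbon C8, which carries a methyl group and a nitro group. Two bonds form, C9-C1 and O2-C8, a ring of five atoms closes, C9-N6 drops from a triple to a double bond, and C1-C8 drops to a single bond. In the second member a formyl group stands in place of the nitro group, in the alkene `[CH2:1]=[C:8](C)C=O`, and the nitrile oxide stays as it was. The varied group sits directly on C8, an atom that gains a bond through O2-C8; C1, the other alkene carbon, is next to it. What does this exchange do to the barrier? And what happens at the transition state, at the bond to the carbon holding the group and at the bond one atom further off?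

Here the level is ωB97M-V/def2-TZVP//B3LYP-D3(BJ)/def2-SVP in the gas phase, energies are told in electronic energy and a barrier is measured from the separated molecules, save where something else is named. In the calculation, going from the formyl member to the nitro member lowers the barrier in electronic energy above the separated molecules at ωB97M-V/def2-TZVP//B3LYP-D3(BJ)/def2-SVP in the gas phase by 1.5 kcal/mol, from 12.0 kcal/mol to 10.5 kcal/mol. Taken alone, the method behind the geometries comes to a barrier of 6.6 kcal/mol in electronic energy above the separated molecules at B3LYP-D3(BJ)/def2-SVP in the gas phase for the formyl member. Beside it stands a barrier of 5.6 kcal/mol in electronic energy above the separated molecules at B3LYP-D3(BJ)/def2-SVP in the gas phase for the nitro member.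

The bond to ask about next is O2-C8, the one that ends on the carbon holding the varied group. In the optimised structures, O2-C8 at the transition state of the formyl member, 2.47 Å, is longer than that bond at the transition state of the nitro member, 2.38 Å. Then comes C9-C1, at the methylene end: the formyl member has 2.16 Å for C9-C1 and 2.47 Å for O2-C8 at the transition state of the formyl member, and the nitro member has 2.14 Å for C9-C1 and 2.38 Å for O2-C8 at the transition state of the nitro member. In the formyl member the transition state is s-cis: the oxygen of the non-reacting carbonyl group lies on the same side of its bond to C8 as the double bond C1-C8. How far has each new bond come? By bond order is meant the Wiberg bond order in the IAO basis, at B3LYP-D3(BJ)/def2-SVP. For these quantities, the two members are about the same in the C9-C1 distance, the share of its change in bond order that C9-C1 has made and the share of its change in bond order that O2-C8 has made, all at the transition state. As for the place on the path, the transition state is early in both members.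

Where does the step end? Both members arrive at a ring of five atoms with the varied group and the methyl group on C8, and in the calculation the reaction energy in electronic energy between the separate, relaxed molecules of the two sides at ωB97M-V/def2-TZVP//B3LYP-D3(BJ)/def2-SVP in the gas phase for the nitro member, -52.2 kcal/mol, is lower than that for the formyl member, -47.1 kcal/mol. Does the barrier go along with the O2-C8 distance at the transition state in this pair?

In this pair the lower barrier in electronic energy above the separated molecules at ωB97M-V/def2-TZVP//B3LYP-D3(BJ)/def2-SVP in the gas phase goes with the shorter O2-C8 distance at the transition state.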